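Notes to self on the ring closure between `C[C:3]#[N+:7][CH2-:9]` and `CCS[CH:5]=[CH2:1]`. Two bonds have to be made: C3-C5 forms and C9-C1 forms. Nothing is marked as breaking. The whole reaction with labels is `C[C:3]#[N+:7][CH2-:9].CCS[CH:5]=[CH2:1]>>CCS[C@H:5]1[C:3](C)=[N:7][CH2:9][CH2:1]1`.

Reading the drawings. C9 is the methylene end carrying the formal negative charge, N7 next to it carries the formal positive charge, and C3 is the carbon with the methyl group, drawn with a triple bond to N7. In the other molecule C5 bears the ethylthio group and C1 is the unsubstituted methylene end of the alkene. In the product `CCS[C@@H:5]1[CH2:1][CH2:9][N:7]=[C:3]1C` the atoms C3, N7, C9, C1 and C5 make a five-membered ring. There C5-C1 drops to a single bond, C3-N7 drops from a triple to a double bond, and the sulfur-bearing carbon ends up next to the methyl-bearing one.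

The geometries, meaning the saddle point and the minima on both sides, were optimised at B3LYP-D3(BJ)/def2-SVP in the gas phase. Every other level below is a single point on those geometries.

Questions I want answered for later. How high is the barrier at the level of the geometries? What does each of the other five levels do to that number? And what does the energy of reaction come to at each of them?

Convention before any energy: what follows is electronic energy at B3LYP-D3(BJ)/def2-SVP in the gas phase wherever nothing else is named, with each barrier counted from the separated molecules.

Shifts, going through the levels by name. With the same functional name kept and the basis set changed, going from B3LYP-D3(BJ)/def2-SVP to B3LYP-D3(BJ)/6-31G(d)//B3LYP-D3(BJ)/def2-SVP, in electronic energy in the gas phase, lowers the barrier, counted from the separated molecules, by 1.4 kcal/mol. Next in that family, going from B3LYP-D3(BJ)/def2-SVP to B3LYP-D3(BJ)/def2-TZVP//B3LYP-D3(BJ)/def2-SVP, in electronic energy in the gas phase, raises the barrier, counted from the separated molecules, by 1.8 kcal/mol. Turning to the second family, going from B3LYP-D3(BJ)/def2-SVP to M06-2X/6-31G(d)//B3LYP-D3(BJ)/def2-SVP, in electronic energy in the gas phase, moves the barrier, counted from the separated molecules, by 0.0 kcal/mol, which counts as about the same. For its other basis set, going from B3LYP-D3(BJ)/def2-SVP to M06-2X/def2-TZVP//B3LYP-D3(BJ)/def2-SVP, in electronic energy in the gas phase, raises the barrier, counted from the separated molecules, by 2.8 kcal/mol. For the remaining level, going from B3LYP-D3(BJ)/def2-SVP to ωB97X-D/def2-TZVP//B3LYP-D3(BJ)/def2-SVP, in electronic energy in the gas phase, raises the barrier, counted from the separated molecules, by 4.2 kcal/mol.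

Now the barriers themselves, same order of levels: on the geometries optimised at B3LYP-D3(BJ)/def2-SVP, the saddle point's and those of the minima on both sides, the barrier in electronic energy above the separated molecules in the gas phase comes to 1.7 kcal/mol at B3LYP-D3(BJ)/def2-SVP, 0.3 kcal/mol at B3LYP-D3(BJ)/6-31G(d), 3.5 kcal/mol at B3LYP-D3(BJ)/def2-TZVP, 1.6 kcal/mol at M06-2X/6-31G(d), 4.5 kcal/mol at M06-2X/def2-TZVP and 5.9 kcal/mol at ωB97X-D/def2-TZVP.

Reaction energies get their own paragraph, same order again. The starting entry is a reaction energy of -72.6 kcal/mol in electronic energy between the separate, relaxed molecules of the two sides at B3LYP-D3(BJ)/def2-SVP in the gas phase. Then I have a reaction energy of -76.4 kcal/mol in electronic energy between the separate, relaxed molecules of the two sides at B3LYP-D3(BJ)/6-31G(d)//B3LYP-D3(BJ)/def2-SVP in the gas phase. After it stands a reaction energy of -67.0 kcal/mol in electronic energy between the separate, relaxed molecules of the two sides at B3LYP-D3(BJ)/def2-TZVP//B3LYP-D3(BJ)/def2-SVP in the gas phase. The second family opens with a reaction energy of -82.5 kcal/mol in electronic energy between the separate, relaxed molecules of the two sides at M06-2X/6-31G(d)//B3LYP-D3(BJ)/def2-SVP in the gas phase. Its other entry is a reaction energy of -74.3 kcal/mol in electronic energy between the separate, relaxed molecules of the two sides at M06-2X/def2-TZVP//B3LYP-D3(BJ)/def2-SVP in the gas phase. The closing entry is a reaction energy of -76.3 kcal/mol in electronic energy between the separate, relaxed molecules of the two sides at ωB97X-D/def2-TZVP//B3LYP-D3(BJ)/def2-SVP in the gas phase.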